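Question: for the loss of a hydrogen molecule from `CCNC`, written with labels as `C[CH2:9][NH:1][CH3:7]>>C[CH-:9][NH+:1]=[CH2:7].[H][H]`, how high is the barrier, and what does the transition state look like?

The forecaster thought first of the product left behind once the two hydrogens are gone. As drawn, H9 sits on C9 and H7 sits on C7, and both carbons are bonded to N1. C9-H9 breaks, C7-H7 breaks, and H9-H7 forms. The reacting atoms make a ring of five. The organic product `[CH2:7]=[NH+:1][CH-:9]C` carries a formal negative charge on C9 and a formal positive charge on N1.

The forecaster reasoned that this charge-separated product would lie high above the amine. It reasoned that the transition state should therefore look like the product. The forecaster expected the two bonds from carbon to hydrogen to be largely broken there, and it expected the new bond between the two hydrogens to be close to its final length. The forecaster argued that the passage of two hydrogens through such a cyclic arrangement would be electronically unfavourable, and that this would add to the barrier beyond the cost of the reaction itself, but the premise is mistaken: with the nitrogen lone pair taking part, the process is thermally allowed by orbital symmetry. The forecaster held that the lone pair on nitrogen could help somewhat. It thought that the methyl group on C9 would slightly destabilise the developing carbanion.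

Now the geometry of the saddle point. The calculation gives H9-H7 at 0.92 Å and C9-H9 at 1.72 Å and C7-H7 at 1.75 Å at the transition state. For reference, the amine begins with C9-H9 measuring 1.12 Å at the reactant end of the path and C7-H7 measuring 1.11 Å, and the released molecule ends with H9-H7 measuring 0.77 Å at the product end of the path. The calculation finds that C9-H9 at the transition state, 1.72 Å, and C7-H7, 1.75 Å, are about the same. The saddle point has a single imaginary frequency of 815i cm-1.

How far have the bonds changed at that point? Here the charges are IAO charges and the bond orders are of Wiberg's kind, in the IAO basis, at B3LYP-D3(BJ)/def2-SVP. By this count, C9-H9 has made 68% of its change in bond order at the transition state, and C7-H7 has made 67% of its change in bond order. For the new bond, H9-H7 has made 64% of its change in bond order. The calculation also gives a synchronicity of 0.98 at the transition state, and the path has a single stage. The two bonds from nitrogen to carbon take part as well: the calculation gives a bond order of 1.28 for C9-N1 at the transition state and a bond order of 1.28 for C7-N1. The departing hydrogens carry -0.04 e on H9 and -0.04 e on H7.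

Next the energies. For these, barriers are counted from the minimum at the reactant end of the path; unless something else is named they are given in electronic energy, in the gas phase, at ωB97M-V/def2-TZVP//B3LYP-D3(BJ)/def2-SVP. The calculation gives a barrier of 73.2 kcal/mol in electronic energy above the minimum at the reactant end of the path at ωB97M-V/def2-TZVP//B3LYP-D3(BJ)/def2-SVP in the gas phase. The step as a whole has a reaction energy of 60.0 kcal/mol in electronic energy between the minima at the two ends of the path at ωB97M-V/def2-TZVP//B3LYP-D3(BJ)/def2-SVP in the gas phase.

The verdicts follow, item by item. On the height of the barrier, the blind forecast of 92.0 kcal/mol for the barrier in electronic energy above the minimum at the reactant end of the path at ωB97M-V/def2-TZVP//B3LYP-D3(BJ)/def2-SVP in the gas phase came out 18.8 kcal/mol too high. On the place of the saddle point along the path, the blind forecast that the transition state would be late holds: this is a late transition state. On the new bond, the blind forecast of 0.92 Å for H9-H7 at the transition state came out exactly right, which counts as a hit. On the breaking bond at C9, the forecast of 1.60 Å for C9-H9 came out 0.12 Å too short, which counts as a hit.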